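On seeing `C[N-:3][N+:4]#[C:7]C(F)(F)F.CC(=O)N(C)[C:2](C)=[CH2:8]>>CC(=O)N(C)[C@:2]1(C)[C:7](C(F)(F)F)=[N:4][N:3](C)[CH2:8]1` the forecaster thought at once of the junction at C2. As drawn, from left to right, this step is a 1,3-dipolar cycloaddition of a nitrile imine to an alkene. Partner A is `C[N-:3][N+:4]#[C:7]C(F)(F)F`, which bears N3, N4 and C7, and partner B is `[CH2:8]=[C:2](C)N(C)C(C)=O`, which bears C2 and C8.

I read the drawing before anything else. N3 carries a methyl group. N4 stands in the middle of partner A. C7 carries the trifluoromethyl group. In partner B, C2 carries a methyl group and a nitrogen that bears a methyl and an acetyl group. C8 is a bare methylene end. Two new bonds form, C7-C2 and N3-C8. The product holds a five-membered ring.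

Now I follow the forecast step by step. The forecaster reasoned that the trifluoromethyl group would lower the empty orbital of partner A, and it thought the amide nitrogen would raise the filled orbital of partner B. That pairing should make the step reasonably easy. The forecaster argued that the regiochemistry would spoil this. The electrophilic C7 was expected to meet C2, the more substituted and more electron-poor alkene carbon, and not the nucleophilic methylene C8. That should give a weaker orbital match. C7 would also have to approach a carbon already bearing a methyl group and an amide group. The forecaster concluded that the barrier should stand noticeably above that of a typical pairing of this polarity.

The lengths came next in its reasoning. The forecaster expected the two forming bonds to be unequal. C7-C2 was thought to trail, since C2 would become quaternary and the orbital match there should be the weaker. N3-C8 should be the more advanced bond, with the nucleophilic nitrogen reaching the exposed methylene. With an exergonic step and long bonds the transition state should be central, the forecaster concluded.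

Now I turn to the calculation, and energy is my opening question. Energies are given in free energy (harmonic, 1 M) at ωB97X-D/def2-TZVP//B3LYP-D3(BJ)/def2-SVP in the gas phase and a barrier is counted from the complex of the two partners, unless something else is named. I start with what the two partners pay and what they get back. The 14.8 kcal/mol of electronic energy to distort partner A, the 11.4 kcal/mol of electronic energy to distort partner B and the electronic interaction energy of -20.3 kcal/mol between them add up to the barrier of 5.9 kcal/mol in electronic energy above the separated molecules at B3LYP-D3(BJ)/def2-SVP in the gas phase. Then comes the number I came for. The climb comes out as a 21.2 kcal/mol barrier in free energy (harmonic, 1 M) above the complex of the two partners at ωB97X-D/def2-TZVP//B3LYP-D3(BJ)/def2-SVP in the gas phase. The blind forecast of 22.0 kcal/mol for the barrier in free energy (harmonic, 1 M) above the complex of the two partners at ωB97X-D/def2-TZVP//B3LYP-D3(BJ)/def2-SVP in the gas phase proved 0.8 kcal/mol too high, which counts as a hit.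

Geometry is my next stop, one bond at a time. The optimised structure has C7-C2 measuring 2.36 Å at the transition state. The forecast of 2.32 Å for C7-C2 proved 0.04 Å too short, which counts as a hit. Its partner bond comes with N3-C8 measuring 2.32 Å. The forecast of 2.18 Å for N3-C8 proved 0.14 Å too short, which counts as a hit. For scale, the ring closes with C7-C2 measuring 1.53 Å at the product end of the path and N3-C8 measuring 1.47 Å.

One question remains. How far along are the two bonds at the saddle point? I need a yardstick for that. Here the bond orders are of Wiberg's kind, in the IAO basis and the charges are IAO charges, at B3LYP-D3(BJ)/def2-SVP. The computed structure carries a C7-C2 bond order of 0.24 at the transition state and an N3-C8 bond order of 0.25. C7-C2 has covered 25% of the way to its product bond order. N3-C8 has covered 26% of the way to its product bond order. On average the two forming bonds stand at 26% of their change in bond order. The blind forecast that the transition state would be central does not hold: the transition state is early.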